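`C/[N:4]=[N+:2](\C)[N-:7]C(=O)C(F)(F)F.C1CC1[C:3]#[CH:6]`

Study notes, one step. Reading the left side: N2 sits in the middle of a chain of three nitrogens, N4, N2, N7, and carries the positive formal charge and a methyl group. N7 carries the negative formal charge and a carbonyl group, and that carbonyl bears the trifluoromethyl group. N4 has a methyl group of its own. On the alkyne, C3 bears a cyclopropyl ring and C6 bears a hydrogen. The reaction as drawn: `C/[N:4]=[N+:2](\C)[N-:7]C(=O)C(F)(F)F.C1CC1[C:3]#[CH:6]>>C[N:4]1[N:2](C)[N:7](C(=O)C(F)(F)F)[C:3](C2CC2)=[CH:6]1`. As drawn, from left to right, this step is a 1,3-dipolar cycloaddition of an azimine to an alkyne.

Now the bookkeeping on the drawing. Two bonds form, N4-C6 and N7-C3, and each joins an end of the nitrogen chain to an alkyne carbon. N4 goes to the carbon with the hydrogen and N7 to the carbon with the cyclopropyl ring, so the nitrogen with the carbonyl group ends up next to the carbon with that ring. N4-N2 is drawn double on the left and single on the right, and C6-C3 goes from triple to double. The new ring has five members, three nitrogens and two carbons, and the formal charges are gone from the drawing. N4 and N2 each keep their methyl group; C3 keeps the cyclopropyl ring, C6 its hydrogen, N7 its carbonyl group.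

Two conventions for what comes next. Barriers are counted from the complex of the two partners; unless something else is named they are given in electronic energy, in the gas phase, at B3LYP-D3(BJ)/def2-SVP. Also, by bond order is meant the Wiberg bond order in the IAO basis, by charge the IAO charge.

The distances to read are N4-C6 and N7-C3: 1% into the stretch of the path in which the bonds change, the electronic energy at B3LYP-D3(BJ)/def2-SVP in the gas phase stands at 8.7 kcal/mol above the complex of the two partners; N4-C6 is 2.52 Å long (bond order 0.07), N7-C3 is 2.71 Å long (0.04).

Where does the transition state lie along this stretch? The transition state comes at 39% of the stretch of the path in which the bonds change. Judged by how far the bond changes have come, the transition state is early.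

How high is that saddle point? The calculation gives a barrier of 16.1 kcal/mol in electronic energy above the complex of the two partners at B3LYP-D3(BJ)/def2-SVP in the gas phase. Beside it stands a barrier of 19.8 kcal/mol in electronic energy above the complex of the two partners at ωB97M-V/def2-TZVP//B3LYP-D3(BJ)/def2-SVP in the gas phase. The path has a single stage.

How far have N4-C6 and N7-C3 come on the product side of the path? 98% into the stretch of the path in which the bonds change, the electronic energy at B3LYP-D3(BJ)/def2-SVP in the gas phase stands at 29.0 kcal/mol below the complex of the two partners; N4-C6 is 1.42 Å long (bond order 1.09), N7-C3 is 1.57 Å long (0.88). The point at 98% of that stretch is not the path's end: its energy stands 19.2 kcal/mol above the minimum at the product end of the path. The step comes out with a -48.2 kcal/mol reaction energy in electronic energy between the minima at the two ends of the path at B3LYP-D3(BJ)/def2-SVP in the gas phase.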